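In the reaction `[C@H]1(Oc2c([c:6]c(COC(=O)c3ccccc3)cc2)OC[CH:1]=[CH2:3])[C@H](O)[C@@H](O)[C@@H]([C@H](O1)CO)O>>c1c(cccc1)C(=O)OCc1ccc(c2OC[CH:1][CH2:3][c:6]12)O[C@H]1[C@@H]([C@H]([C@H](O)[C@@H](CO)O1)O)O`, C6 is a ring carbon of the arene that carries the unpaired electron and bears no hydrogen. One ring neighbour of C6 bears the allyloxy group, and the other bears a methylene linked through oxygen to a benzoyl group. The carbon next to the allyloxy carbon holds the sugar through an oxygen atom. C1 and C3 are the two alkene carbons of the allyl group: C1 carries the methylene attached to the ether oxygen, and C3 is the terminal methylene. What happens here is a closure of a six-membered ring by an aryl radical on an allyl group. Comparing the two sides of the arrow, one bond forms, C3-C6, and C3-C1 drops to a single bond, which leaves the unpaired electron on C1 in the product. The sugar and the benzoyl ester appear unchanged on both sides. How long is C3-C6 at the saddle point, and how much has C3-C1 changed there from its alkene length? In the reactant the alkene has a C3-C1 length of 1.32 Å at the reactant end of the path. The transition state has C3-C6 at 2.32 Å at the transition state and a C3-C1 distance of 1.34 Å at the saddle point. The product has a C3-C6 separation of 1.51 Å at the product end and a C3-C1 distance of 1.48 Å at the path's end. What remains is the energy: how high does the barrier lie, and where does the step finish? For the energies, barriers count from the minimum at the start of the path, in gas-phase electronic energy. Energies and coordinates stem from the neural network potential OrbMol v2. The step has a 9.3 kcal/mol barrier. Its balance is a reaction energy of -35.8 kcal/mol from the first minimum to the last. The barrier belongs to a single initial conformer. The potential imitates ωB97M-V/def2-TZVPD.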